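How high is the barrier of `c1c(cnc(n1)C1(C[N:7](C1)CCC[CH2:4][Br:2])O)-c1cc2nc(sc2c(-c2ccccn2)c1)NC(=O)NCC>>n1cc(-c2cc(c3sc(NC(=O)NCC)nc3c2)-c2ncccc2)cnc1C1(C[N+:7]2(C1)[CH2:4]CCC2)O.[Br-:2]`, and how long are N7-C4 and C4-Br2 in the transition structure?

Seeing only the structures, the forecaster thought that two neutral centres would become a cation and an anion. In kind, the step is a ring closure in which an amine displaces bromide from its own chain. Look at the drawing with me. The reactant holds a four-membered ring with one nitrogen, and the product adds a five-membered ring at that same nitrogen. The chain on N7 carries Br2 on its terminal carbon, C4. N7-C4 forms, and C4-Br2 breaks.

The forecaster reasoned that in the gas phase nothing would stabilise the developing charges. It reasoned that the bromide would have to be pulled away against strong Coulomb attraction. The forecaster concluded that this should raise the barrier and give a late transition state with ion-pair character. The forecaster judged that the tether would help, since no entropy of association would be lost. It argued that the nitrogen's lone pair should have more s character in the four-membered ring. It thought that this would make the nitrogen less nucleophilic than an open trialkylamine. The forecaster assumed that the hydroxyl group and the pyrimidine ring would reduce its donor power slightly. The forecaster reasoned that the carbon-bromine bond should be greatly stretched at the saddle point. It expected the forming nitrogen-carbon bond to be fairly short, since a charge-separated transition state would need bonding from nitrogen to carbon before the bromide could leave.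

Now we can put those thoughts beside the calculation. The source of energies and structures is a neural network potential, OrbMol v2. Gas-phase free energy (low modes treated after Grimme, 1 atm and 298 K) is meant, measured from the reactant-side minimum. The computation yields a 19.4 kcal/mol barrier. The blind forecast of 26.0 kcal/mol for the barrier proved 6.6 kcal/mol too high. The step also carries a -3.8 kcal/mol reaction energy, from start to end of the path, with the products together as an ion pair. One initial conformer stands behind the barrier.

Let us turn to the bonds, one at a time. Bond orders are of Wiberg's kind, from GFN2-xTB. For the bond that breaks, the optimised structure shows C4-Br2 measuring 1.96 Å in the path's first minimum. Next comes a C4-Br2 bond order of 0.57 at the saddle point, with C4-Br2 at 2.48 Å at the saddle point. The guess of 2.60 Å for C4-Br2 was 0.12 Å too long. For the new bond, the computed values begin with N7-C4 of length 1.50 Å at the product end of the path. Beside it stand an N7-C4 bond order of 0.30 in the transition state and N7-C4 measuring 2.08 Å in the transition structure. The forecast of 2.02 Å for N7-C4 ended up 0.06 Å too short. By these lengths and bond orders, the transition state comes earlier than the late one that the forecaster expected. The potential was fitted to ωB97M-V with def2-TZVPD.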